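In `CC(C)O/[CH:5]=[CH:9]\[CH2:8][O:1][C:3]#[N:7]>>CC(C)O[C@@H:5]([CH:9]=[CH2:8])[N:7]=[C:3]=[O:1]`, N7-C5 has to form and O1-C8 has to break. C5 carries the isopropoxy group, C8 is the methylene carbon that holds O1, and N7 is the nitrogen end of the cyano group. The drawn bonds around these atoms change as well: C9-C5 drops to a single bond, C8-C9 rises to a double bond, C3-O1 rises to a double bond, and the triple bond N7-C3 of the reactant stands as a double bond in the product. The step drawn here, read from left to right, is a [3,3]-sigmatropic rearrangement of an allylic cyanate or thiocyanate to an isocyanate or isothiocyanate.

The saddle point and the minima on both sides were optimised at B3LYP-D3(BJ)/def2-SVP, and at the saddle point the reacting atoms form a ring of six atoms. Every other level discussed here is a single point on those optimised structures. How high is the barrier at the level of the optimisation? What does each of the other levels give for the barrier and for the energy of the whole step, and how large is each shift?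

Unless something else is named, an energy here is an electronic energy at B3LYP-D3(BJ)/def2-SVP in the gas phase and a barrier is counted from the reactant at its lowest located minimum. The optimised saddle point stands at a 9.3 kcal/mol barrier above the reactant at its lowest located minimum, in electronic energy at B3LYP-D3(BJ)/def2-SVP in the gas phase. Between the two ends of the step lies a -25.0 kcal/mol reaction energy between the reactant and the product, each at its lowest located minimum, in electronic energy at B3LYP-D3(BJ)/def2-SVP in the gas phase.

The next level changes the basis set alone. That single point yields a 6.8 kcal/mol barrier above the reactant at its lowest located minimum, in electronic energy at B3LYP-D3(BJ)/def2-TZVP//B3LYP-D3(BJ)/def2-SVP in the gas phase. For the whole step it yields a -23.7 kcal/mol reaction energy between the reactant and the product, each at its lowest located minimum, in electronic energy at B3LYP-D3(BJ)/def2-TZVP//B3LYP-D3(BJ)/def2-SVP in the gas phase. Set against B3LYP-D3(BJ)/def2-SVP, B3LYP-D3(BJ)/def2-TZVP//B3LYP-D3(BJ)/def2-SVP lowers the barrier, counted from the reactant at its lowest located minimum, by 2.5 kcal/mol; both barriers are in electronic energy in the gas phase.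

The level after that replaces the functional and keeps this basis set. Here the calculation finds a 10.5 kcal/mol barrier above the reactant at its lowest located minimum, in electronic energy at PBE0-D3(BJ)/def2-TZVP//B3LYP-D3(BJ)/def2-SVP in the gas phase. The step as a whole comes to a -25.0 kcal/mol reaction energy between the reactant and the product, each at its lowest located minimum, in electronic energy at PBE0-D3(BJ)/def2-TZVP//B3LYP-D3(BJ)/def2-SVP in the gas phase. Set against B3LYP-D3(BJ)/def2-SVP, PBE0-D3(BJ)/def2-TZVP//B3LYP-D3(BJ)/def2-SVP raises the barrier, counted from the reactant at its lowest located minimum, by 1.2 kcal/mol; both barriers are in electronic energy in the gas phase.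

Two levels remain, and each changes functional and basis set at once. One of them yields a 12.2 kcal/mol barrier above the reactant at its lowest located minimum, in electronic energy at ωB97X-D/6-311+G(d,p)//B3LYP-D3(BJ)/def2-SVP in the gas phase. Its value for the whole step is a -24.9 kcal/mol reaction energy between the reactant and the product, each at its lowest located minimum, in electronic energy at ωB97X-D/6-311+G(d,p)//B3LYP-D3(BJ)/def2-SVP in the gas phase. Set against B3LYP-D3(BJ)/def2-SVP, ωB97X-D/6-311+G(d,p)//B3LYP-D3(BJ)/def2-SVP raises the barrier, counted from the reactant at its lowest located minimum, by 2.9 kcal/mol; both barriers are in electronic energy in the gas phase.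

The remaining level yields a 17.0 kcal/mol barrier above the reactant at its lowest located minimum, in electronic energy at M06-2X/6-31G(d)//B3LYP-D3(BJ)/def2-SVP in the gas phase. Its value for the whole step is a -21.0 kcal/mol reaction energy between the reactant and the product, each at its lowest located minimum, in electronic energy at M06-2X/6-31G(d)//B3LYP-D3(BJ)/def2-SVP in the gas phase. Set against B3LYP-D3(BJ)/def2-SVP, M06-2X/6-31G(d)//B3LYP-D3(BJ)/def2-SVP raises the barrier, counted from the reactant at its lowest located minimum, by 7.7 kcal/mol; both barriers are in electronic energy in the gas phase.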